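`F[C:1]F.C[C:7](F)=[CH2:9]`

Exam question: trace this addition along its computed path from the two partners to the ring, and state where its transition state lies and how high its barrier is.

The bonds to be made are C1-C9 and C1-C7; no bond has to be broken, and C9-C7 drops to a single bond. The reaction as drawn is `F[C:1]F.C[C:7](F)=[CH2:9]>>C[C@@:7]1(F)[C:1](F)(F)[CH2:9]1`. As drawn, from left to right, this step is an addition of a singlet carbene to an alkene (cyclopropanation).

The first partner, `F[C:1]F`, is a carbon C1 with two fluorines and nothing else attached. C1 is the atom that takes up both new bonds. The second partner, `C[C:7](F)=[CH2:9]`, carries the double bond between C7 and C9. C7 bears a fluorine and a methyl group, while C9 is a methylene end with two hydrogens. The two ends of the double bond therefore differ, and C1 has to reach both of them.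

The drawn product is `C[C@@:7]1(F)[C:1](F)(F)[CH2:9]1`, and it holds a three-membered ring. In it C1 carries both of its fluorines, C7 keeps its fluorine and its methyl group, and C9 has become a ring methylene. C7 is drawn as a stereocentre. The methyl group and the three fluorines stand outside the bonds that change, and the account can stay with C1, C7 and C9.

From here on numbers are needed. Read every energy as electronic energy at B3LYP-D3(BJ)/def2-SVP in the gas phase unless the sentence names something else, and every barrier as measured from the complex of the two partners. By bond order is meant the Wiberg bond order in the IAO basis, by charge the IAO charge.

The bonds to read are C1-C9 and C1-C7. Once 25% of the stretch of the path in which the bonds change lies behind, the electronic energy at B3LYP-D3(BJ)/def2-SVP in the gas phase has come to 3.9 kcal/mol above the complex of the two partners; C1-C9 measures 2.18 Å (bond order 0.27), C1-C7 measures 2.67 Å (0.17).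

Where does the transition state lie on this stretch? The transition state is reached at 38% of the stretch of the path in which the bonds change. Judged by how far the bond changes have come at the transition state, 38% on average (under 40% early, over 60% late), the transition state is early; the per cent of the stretch says where it lies on the way, which is another measure.

What lengths and bond orders do C1-C9 and C1-C7 have at that saddle point? Once 38% of the stretch of the path in which the bonds change lies behind, the electronic energy at B3LYP-D3(BJ)/def2-SVP in the gas phase has come to 5.1 kcal/mol above the complex of the two partners; C1-C9 measures 1.95 Å (bond order 0.47), C1-C7 measures 2.56 Å (0.30).

How high is the barrier that the two partners have to pass? The calculation gives a barrier of 5.1 kcal/mol at B3LYP-D3(BJ)/def2-SVP in the gas phase, in electronic energy, above the complex of the two partners. Beside it stands a barrier of 10.7 kcal/mol at ωB97M-V/def2-TZVP//B3LYP-D3(BJ)/def2-SVP in the gas phase, in electronic energy, above the complex of the two partners. The path runs in two stages through a single transition state, with no minimum between them.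

The bonds to read once more are C1-C9 and C1-C7. Once 100% of the stretch of the path in which the bonds change lies behind, the electronic energy at B3LYP-D3(BJ)/def2-SVP in the gas phase has come to 22.6 kcal/mol below the complex of the two partners; C1-C9 measures 1.47 Å (bond order 0.99), C1-C7 measures 1.72 Å (0.80).

The point at 100% of that stretch is not the path's end: its energy stands 22.4 kcal/mol above the minimum at the product end of the path. The step carries a -45.0 kcal/mol reaction energy at B3LYP-D3(BJ)/def2-SVP in the gas phase, in electronic energy, between the minima at the two ends of the path.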